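The bonds to be made and broken, named by their atom labels, are read off this drawing: `N[C:6](C[CH:7]([OH:1])[CH3:2])=[O:4]>>N[C:6](C[CH:7]=[O:1])([OH:4])[CH3:2]`. A class here gathers steps in which the same bonds change; in this step a carbon-carbon bond forms, a hydrogen-oxygen bond forms, a carbon-carbon bond breaks, a hydrogen-oxygen bond breaks, a carbon-oxygen single bond becomes a double bond and a carbon-oxygen double bond becomes a single bond; its fellow members are steps that start from one molecule, from two public data sets, recomputed here. Of a structure only the changing bonds, and which of them have an atom in common, decide on membership; 10 non-hydrogen atoms is the largest member's size.

C2-C6 and O4-H1 are the two new bonds; C7-C2 and O1-H1 are the two that break. The reactant is a primary amide with a secondary alcohol on its chain, one molecule with no formal charge on any atom as drawn. C6 is the amide carbon: it carries the amino group and the double bond to O4, and one methylene group joins it to C7. C7 is the alcohol carbon, bearing O1 as its hydroxyl oxygen, the methyl carbon C2 and one hydrogen of its own, while H1 is the hydroxyl hydrogen on O1. O4 bears no hydrogen in the reactant, and C6 bears no methyl group. C7-O1 rises to a double bond, and C6-O4 drops to a single bond. The reacting atoms C2, C6, O4, H1, O1 and C7 form a ring of six atoms at the saddle point. The product is an aldehyde: C7 bears O1 as its carbonyl oxygen, one hydrogen and the methylene group. C6 is now a saturated carbon bearing the amino group, the hydroxyl oxygen O4 with the former H1, the methyl carbon C2 and the methylene group.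

B3LYP-D3(BJ)/def2-SVP for energies, geometries and harmonic frequencies alike, an ideal gas at 298.15 K and 1 atm; in this class one molecule passes through the saddle point, and barriers count from the minimum at the reactant end of the path. To reach a free energy of activation the electronic barrier is corrected for zero-point energy, for thermal enthalpy and, through minus the temperature times its change, for entropy. This step's barrier goes from 74.5 kcal/mol in electronic energy to 71.9 kcal/mol in free energy: by -2.6 kcal/mol. 162 steps of the class are counted: their median correction is -2.6 kcal/mol, and four of five run from -4.0 kcal/mol to -1.5 kcal/mol; this step's correction lies inside that range. For a further step of the class: its electronic barrier less 2.6 kcal/mol, margin 1.4 kcal/mol: enough in at least four of five counted steps. For this step the median correction gives 71.9 kcal/mol, the computed barrier 71.9 kcal/mol: a gap of 0.0 kcal/mol, inside the margin.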